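The forecaster could see the drawn reaction, `C[C:1]#[N+:4][CH2-:3].O=[N+]([O-])[C:6]1=[CH:2]CCC1>>C[C:1]1=[N:4][CH2:3][C@@:6]2([N+](=O)[O-])CCC[C@@H:2]12`, along with the bonds that change, the level and the medium. It could see no number of the calculation. As drawn, from left to right, this step is a 1,3-dipolar cycloaddition of a nitrile ylide to an alkene. Partner A is `[CH2-:3][N+:4]#[C:1]C`, which bears C1, C3 and N4, and partner B is `O=[N+]([O-])[C:6]1=[CH:2]CCC1`, which bears C2 and C6. In partner A, C1 carries the methyl group and is joined to N4, and N4 is joined to C3, the methylene end; the drawing puts a formal positive charge on N4 and a formal negative charge on C3. In partner B, a five-membered carbon ring, C6 carries the nitro group and is double-bonded to C2, which carries one hydrogen. Two bonds form, C1-C2 and C3-C6, while C2-C6 drops to a single bond and C1-N4 drops from a triple to a double bond. The product as drawn holds two five-membered rings that share one bond.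

What has to be known? Three things: how high the barrier is, how long the two contacts are at the transition state, and where that transition state stands on the path.

What, from the drawing alone, should decide the barrier? The forecaster reasoned that the nitro group would make C2 the electrophilic end of the alkene. It reasoned that C3 would act as the nucleophilic terminus and C1 as the electrophilic one, which is probably mistaken, since in a simple nitrile ylide the nucleophilic end is usually the nitrile carbon, here C1. From that premise the forecaster concluded that the pairing of C3 with C6 and of C1 with C2 would miss the natural match. That supposed mismatch should, on its view, push the barrier above what the best pairing would allow. The forecaster also reasoned that a nitrile ylide would be a very reactive dipole, which should hold the barrier down. It thought that the entropy lost when two molecules add would push the number upward.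

And the contacts? The forecaster judged that C3-C6 would stay the longer one because C6 would turn quaternary with the nitro group on it. It expected C1-C2 to stand shorter, since that contact would reach an unsubstituted methine carbon. The forecaster concluded that a very reactive ylide and a strongly exergonic step should give an early transition state with both forming bonds long.

Now the calculation, and first the height of the climb. Energies are given in free energy (low modes after Grimme, 1 M) at ωB97M-V/def2-TZVP//B3LYP-D3(BJ)/def2-SVP in the gas phase and a barrier is counted from the separated molecules, unless something else is named. Does the answer hang on the method that prices the structures? Keeping the structures of the saddle point and of the minima on both sides as B3LYP-D3(BJ)/def2-SVP gave them, the barrier in free energy (low modes after Grimme, 1 M) above the separated molecules in the gas phase is 6.3 kcal/mol at B3LYP-D3(BJ)/def2-SVP, 8.7 kcal/mol at B3LYP-D3(BJ)/def2-TZVP, 6.8 kcal/mol at M06-2X/6-31G(d), 9.4 kcal/mol at ωB97X-D/6-311+G(d,p) and 10.3 kcal/mol at ωB97M-V/def2-TZVP. The blind forecast of 21.0 kcal/mol for the barrier in free energy (low modes after Grimme, 1 M) above the separated molecules at ωB97M-V/def2-TZVP//B3LYP-D3(BJ)/def2-SVP in the gas phase lies 10.7 kcal/mol over the calculated value.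

What separates the two ends of the step? The calculation arrives at a reaction energy that comes to -63.3 kcal/mol between the separate, relaxed molecules of the two sides, in free energy (low modes after Grimme, 1 M) at ωB97M-V/def2-TZVP//B3LYP-D3(BJ)/def2-SVP in the gas phase.

What does each partner pay in shape to reach the saddle point? The electronic distortion energy of partner A at B3LYP-D3(BJ)/def2-SVP in the gas phase, 4.8 kcal/mol, is larger than that of partner B, 3.6 kcal/mol. Set beside that cost stands an electronic interaction energy of -14.4 kcal/mol between the two distorted partners at the transition state at B3LYP-D3(BJ)/def2-SVP in the gas phase.

Which orbitals face each other across the two partners? The levels to look at are the HOMO of partner A at -5.3 eV at B3LYP-D3(BJ)/def2-SVP and the LUMO of partner B at -2.4 eV at B3LYP-D3(BJ)/def2-SVP. The opposite pairing has the HOMO of partner B at -7.7 eV at B3LYP-D3(BJ)/def2-SVP and the LUMO of partner A at -0.1 eV at B3LYP-D3(BJ)/def2-SVP. The gap from the HOMO of partner A to the LUMO of partner B at B3LYP-D3(BJ)/def2-SVP, 2.9 eV, is smaller than the gap from the HOMO of partner B to the LUMO of partner A at B3LYP-D3(BJ)/def2-SVP, 7.5 eV.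

Next, how long are the two contacts? For the contact from C1, the scale is set by a C1-C2 distance of 1.52 Å at the product end of the path. The optimised structure then has a C1-C2 distance of 2.33 Å at the transition state. The forecast of 2.15 Å for C1-C2 is 0.18 Å shorter than the calculated value. For the contact from C3, the scale is a C3-C6 distance of 1.57 Å at the product end of the path, and the optimised structure has a C3-C6 distance of 2.83 Å at the transition state. The forecast of 2.55 Å for C3-C6 is 0.28 Å shorter than the calculated value.

Does charge pass between the partners on the way up? The bond orders are of Wiberg's kind, in the IAO basis and the charges are IAO charges, at B3LYP-D3(BJ)/def2-SVP. Partner A has given up 0.22 e of charge at the transition state, and partner B has taken up 0.22 e of charge at the transition state. Atom by atom, the reactant end carries a charge of -0.04 e on C1 at the reactant end of the path and a charge of -0.29 e on C3. The saddle point carries a charge of 0.06 e on C1 at the transition state and a charge of -0.25 e on C3.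

One question remains: how far have the bonds come? The saddle point shows a C1-C2 bond order of 0.24 and a C3-C6 bond order of 0.10. Within the old framework it shows a C2-C6 bond order of 1.56 and a C3-N4 bond order of 1.54. As for the share of the change, C1-C2 has made 21% of its change in bond order, and C3-C6 has made 9% of its change in bond order. On average the two forming bonds stand at 15% of their change in bond order. On the place of the transition state along the path, the blind forecast that the transition state would be early holds: this is an early transition state.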